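Which bonds have to be made and which broken in `CO/[CH:7]=[CH:9]\[CH:1]=[CH2:8].FC[CH:4]=[O:5]>>CO[C@@H:7]1[CH:9]=[CH:1][CH2:8][O:5][C@@H:4]1CF`? C7-C4 and C8-O5 are the two new bonds. On the drawing, no bond is lost outright. Still, C4-O5 drops to a single bond. In the chain of four carbons, C7-C9 drops to a single bond, C1-C8 drops to a single bond, and C9-C1 rises to a double bond. The product is a six-membered ring that holds O5, with the methoxy group on C7 and the fluoromethyl group on C4.

As drawn, from left to right, this step is a hetero-Diels-Alder reaction of a diene with a heterodienophile.

At the saddle point the reacting atoms form a ring of six atoms, and the transition state is exo.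

What has to be known before any barrier is quoted? To begin with, where the geometries come from. The saddle point and the minima on both sides were optimised at B3LYP-D3(BJ)/def2-SVP, and every other level is a single point on those geometries. How far, then, does the number differ from level to level, and in which direction? Here the level is B3LYP-D3(BJ)/def2-SVP in the gas phase, energies are told in electronic energy and a barrier is measured from the separated molecules, save where something else is named.

What does a single point at PBE0-D3(BJ)/def2-SVP do to the barrier? In electronic energy in the gas phase, the change from B3LYP-D3(BJ)/def2-SVP to PBE0-D3(BJ)/def2-SVP//B3LYP-D3(BJ)/def2-SVP lowers the barrier, counted from the separated molecules, by 1.3 kcal/mol. And a single point at ωB97M-V/def2-TZVP? In electronic energy in the gas phase, the change from B3LYP-D3(BJ)/def2-SVP to ωB97M-V/def2-TZVP//B3LYP-D3(BJ)/def2-SVP raises the barrier, counted from the separated molecules, by 6.6 kcal/mol.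

A shift alone names no barrier, so what are the barriers themselves? Level after level on the same structures (the saddle point and the minima on both sides, from B3LYP-D3(BJ)/def2-SVP), the barrier in electronic energy above the separated molecules in the gas phase reads 22.5 kcal/mol at B3LYP-D3(BJ)/def2-SVP, 21.2 kcal/mol at PBE0-D3(BJ)/def2-SVP and 29.1 kcal/mol at ωB97M-V/def2-TZVP.

The same question stands for the two ends of the step: what energy separates reactants and product? The optimised structures give a reaction energy of -24.4 kcal/mol at B3LYP-D3(BJ)/def2-SVP in the gas phase, in electronic energy, between the separate, relaxed molecules of the two sides. The next single point brings a reaction energy of -31.9 kcal/mol at PBE0-D3(BJ)/def2-SVP//B3LYP-D3(BJ)/def2-SVP in the gas phase, in electronic energy, between the separate, relaxed molecules of the two sides. The remaining one brings a reaction energy of -25.2 kcal/mol at ωB97M-V/def2-TZVP//B3LYP-D3(BJ)/def2-SVP in the gas phase, in electronic energy, between the separate, relaxed molecules of the two sides.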